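A: Take the drawn structures: `c1(NC(Nc2ccc(C[CH:7]=[CH2:6])cc2)=O)ccc2c(c1)/C(=C/c1ccc[nH]1)C(=O)N2.[O-:3][N+:1]#[C:4]C1CCCCC1>>c1(C[C@H:7]2[O:3][N:1]=[C:4](C3CCCCC3)[CH2:6]2)ccc(NC(Nc2ccc3NC(=O)/C(c3c2)=C\c2[nH]ccc2)=O)cc1`.

B: What do the labels mark?

A: On the substrate, C6 is the terminal methylene end of the alkene, and C7 is the alkene carbon that carries the methylene link to the aryl ring. On the cyclohexyl nitrile oxide, C4 bears the cyclohexyl ring, and N1 stands between C4 and O3.

B: And what changes in the drawing?

A: C6-C4 forms and C7-O3 forms, while C6-C7 becomes a single bond and the C4-N1 triple bond becomes a double bond. The product carries a new five-membered ring.

A: In kind, the step is a cycloaddition of a nitrile oxide to a terminal alkene.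

B: What did the blind forecast make of these structures?

A: The forecaster had the drawings, the changing bonds, the method and what was asked, but no number. The forecaster reasoned that the methylene group would keep the alkene out of conjugation with the aryl ring. It expected this alkene to behave like a simple terminal alkene. It thought the cyclohexyl group should change little. It reasoned that the urea and the oxindole would be remote spectators.

B: Spectators in every respect?

A: The forecaster pictured the oxygen of the nitrile oxide resting against a urea hydrogen. That contact would be partly given up at the saddle point, and it should raise the barrier slightly. It reasoned from simple nitrile oxides and simple alkenes for the height of the barrier.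

B: And the two forming bonds?

A: The forecaster reasoned that C4 and the terminal C6 would overlap best. It expected C6-C4 to be the shorter of the two at the transition state. It thought the oxygen bond to the substituted C7 would be the longer one.

B: Now the calculation. How high is the barrier?

A: The zero is the complex of the two partners, with gas-phase electronic energy. The origin of both energies and geometries is OrbMol v2 (a neural network potential). The potential imitates ωB97M-V/def2-TZVPD. Energies and geometries both include a correction from a small network taught on related steps at the potential's target DFT level. The calculation returns a barrier of 16.5 kcal/mol; the blind guess of 16.0 kcal/mol for the barrier came out 0.5 kcal/mol too low. The barrier is counted from one conformer and arrangement of the partners, and a lower one may exist.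

B: And the energy of the whole step?

A: For that there is a -44.5 kcal/mol reaction energy, between the path's two minima.

B: How far have the bonds changed at the saddle point?

A: GFN2-xTB yielded charges and Wiberg bond orders. The two bonds being made show a C6-C4 bond order of 0.27 in the transition structure and a C7-O3 bond order of 0.19. Beside them stand a C6-C7 bond order of 1.69, a C4-N1 bond order of 2.11 and an N1-O3 bond order of 1.35.

B: What lengths do the new ring bonds reach?

A: The optimised structures have C6-C4 of length 1.51 Å at the product end and C7-O3 at 1.45 Å at the product end of the path.

B: And C6-C4 in the transition structure?

A: Here the computed structure has a C6-C4 separation of 2.16 Å in the transition structure; the guess of 2.22 Å for C6-C4 turned out 0.06 Å too long.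

B: And the bond to oxygen?

A: That one comes out with a C7-O3 length of 2.29 Å at the transition state; the guess of 2.42 Å for C7-O3 turned out 0.13 Å too long.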